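`CO[C@@H:3]1[CH:4]=[C:7](C(F)(F)F)[O:6]1>>CO/[CH:3]=[CH:4]/[C:7](C(F)(F)F)=[O:6]`

`FC(F)(F)[C:7]1=[CH:4][C@@H:3](C2CC2)[O:6]1>>FC(F)(F)[C:7](/[CH:4]=[CH:3]/C1CC1)=[O:6]`

One class holds both reactions shown: taken from left to right as drawn, either one is a four-electron ring opening of a 2H-oxete.

What the two reactions share is the frame of atoms in which the bonds change. The methoxy member and the cyclopropyl member each have on the left-hand side a four-membered ring of one oxygen and three carbon atoms, with one carbon-carbon double bond in the ring and a trifluoromethyl group on the ring carbon that is bonded to the oxygen. In the labels of the drawing, the ring runs from C3 through C4, C7 and O6 back to C3, and the trifluoromethyl group stands on C7. On the right-hand side of each reaction stands an open chain, C3, C4, C7, with O6 as a carbonyl oxygen on C7. The changes in the bonds are the same in both members. O6-C3 breaks. C7-C4 drops to a single bond. C4-C3 rises to a double bond, and O6-C7 rises to a double bond.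

The one group that is changed stands on C3: a methoxy group, joined through its oxygen, in the methoxy member, and a cyclopropyl group, joined through one of its ring carbons, in the cyclopropyl member. On the left-hand side this group sits directly on an atom whose bonds change, the ring carbon that holds O6. On the right-hand side it sits on C3 still, now one end of the C4-C3 double bond.

Both reaction energies are defined alike: the difference between the reactant and the product, each at its lowest located minimum, with the left-hand side subtracted; which member has the lower, that is the more negative, reaction energy is said only for differences above 1.0 kcal/mol; structures are not part of the comparison: reactants and products are those optimised at B3LYP-D3(BJ)/def2-SVP for both levels; the reaction energies compared are electronic ones, for the gas phase. At B3LYP/def2-SVP, -32.2 kcal/mol is computed as the reaction energy of the methoxy member, -30.5 kcal/mol as that of the cyclopropyl member; the two differ by 1.7 kcal/mol, with the methoxy member the lower. The reaction energies at B3LYP-D3(BJ)/def2-SVP are -32.5 kcal/mol (the methoxy member) and -30.8 kcal/mol (the cyclopropyl member); the methoxy member's reaction energy is the lower of the two, by 1.7 kcal/mol. The difference, the cyclopropyl member's reaction energy less the methoxy member's, is what a formal exchange would cost or give: the cyclopropyl member's reaction forwards together with the methoxy member's backwards. On going from B3LYP/def2-SVP to B3LYP-D3(BJ)/def2-SVP the reaction energy of the methoxy member shifts by -0.3 kcal/mol, the one of the cyclopropyl member by -0.3 kcal/mol; the difference is +1.7 kcal/mol both times: unchanged to the tenth. The count for this class covers 368 pairs built from 264 reactions: the median shift of a reaction energy is 0.6 kcal/mol in size, the median change of a difference 0.3 kcal/mol; eight in ten differences change by 0.6 kcal/mol or less; 310 pairs can be ranked at B3LYP/def2-SVP, and at B3LYP-D3(BJ)/def2-SVP the ranking is unchanged in 297, reversed in none and lost, as too close, in 13; that count includes this pair. On a further pair from this class, estimate the difference at B3LYP-D3(BJ)/def2-SVP by the one at B3LYP/def2-SVP; eight times out of ten the two lie within 0.6 kcal/mol; in 297 of the 310 ranked pairs the lower member stays the same; one reaction energy alone shifts by 0.6 kcal/mol in the median, at least double the 0.3 kcal/mol of a difference; what is measured is the change of level, not the error of either level. In this pair the difference is the same to the tenth at both settings, within the rule's 0.6 kcal/mol; at B3LYP/def2-SVP as at B3LYP-D3(BJ)/def2-SVP, the lower reaction energy belongs to the methoxy member.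

How often such an estimate holds was counted on some computed cases of the class; for further cases it may hold less often.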